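On seeing the two structures, the forecaster thought of a dipole adding across a triple bond in one step. The drawn reaction is `C1CC1[N+:7](=[CH2:5])[O-:4].C[C:8]#[C:3]Br>>C[C:8]1=[C:3](Br)[O:4][N:7](C2CC2)[CH2:5]1`. Partner A is `[CH2:5]=[N+:7]([O-:4])C1CC1`, which bears O4, C5 and N7, and partner B is `C[C:8]#[C:3]Br`, which bears C3 and C8. In partner A the methylene carbon C5 is doubly bonded to N7, which carries the cyclopropyl group and the formally negative O4. In partner B the triple bond joins C8, which bears the methyl group, to C3, which bears the bromine atom. Two new bonds are needed for the product `C[C:8]1=[C:3](Br)[O:4][N:7](C2CC2)[CH2:5]1`: C5-C8 forms and O4-C3 forms, and a ring of five atoms results.

The forecaster mistook C5 for the nucleophilic end of partner A, which in a nitrone such as this is the oxygen, and reasoned that C5, carrying only hydrogen atoms, would be easy to approach. It reasoned that the cyclopropyl group on N7 would take no part. The carbon-carbon contact was therefore expected to be the tighter of the two at the saddle point. The forecaster argued that the oxygen end should bond with delay, and that the bromine atom on C3 should keep O4 at a greater distance. On the height of the climb, the forecaster judged that a triple bond would be a moderately demanding partner for such a dipole, and that the methyl group and the bromine atom would help only mildly. The forecaster also assumed that the ring closure would release much energy, so that the saddle point should come early, with both new contacts still long.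

The calculation can now be followed item by item, geometry to begin with. The path has a single stage, and the reacting atoms form a ring of five atoms at the saddle point, which is characterised by a single imaginary frequency of 386i cm-1. The optimised structure has a C5-C8 distance of 2.21 Å at the transition state. For this carbon-carbon contact, the forecast of 2.20 Å for C5-C8 is 0.01 Å shorter than the calculated value and counts as a hit. For reference, the same pair of atoms ends at a C5-C8 distance of 1.51 Å at the product end of the path. The other contact comes out as an O4-C3 distance of 2.16 Å at the transition state. The forecast of 2.40 Å for O4-C3 is 0.24 Å longer than the calculated value. At the far end of the path the ring shows an O4-C3 distance of 1.36 Å at the product end of the path.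

How much bonding stands behind these distances is a question for the electronic analysis, with the convention that bond orders are Wiberg bond orders in the IAO basis and charges are IAO charges, at B3LYP-D3(BJ)/def2-SVP. The analysis assigns C5-C8 with a bond order of 0.32 at the transition state and O4-C3 with a bond order of 0.28. Within partner A it finds C5-N7 with a bond order of 1.40 and N7-O4 with a bond order of 1.25, and within partner B C8-C3 with a bond order of 2.43. Expressed as progress, the two forming bonds have made 30% of their change in bond order on average. The same analysis yields a synchronicity of 0.90 at the transition state. As to the exchange of charge between the fragments, partner A has given up 0.06 e of charge at the transition state. Regarding the position of the saddle point along the path, the blind forecast that the transition state would be early holds: this is an early transition state.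

The energies remain, and a convention is needed for them: unless something else is named, an energy here is an enthalpy at ωB97M-V/def2-TZVP on geometries from B3LYP-D3(BJ)/def2-SVP in the gas phase, and a barrier is counted from the complex of the two partners. Ring closure is computed with a -46.4 kcal/mol reaction energy in enthalpy between the minima at the two ends of the path at ωB97M-V/def2-TZVP//B3LYP-D3(BJ)/def2-SVP in the gas phase. The climb to the saddle point amounts to a barrier of 17.6 kcal/mol in enthalpy above the complex of the two partners at ωB97M-V/def2-TZVP//B3LYP-D3(BJ)/def2-SVP in the gas phase. Set against this number, the blind forecast of 16.0 kcal/mol for the barrier in enthalpy above the complex of the two partners at ωB97M-V/def2-TZVP//B3LYP-D3(BJ)/def2-SVP in the gas phase lies 1.6 kcal/mol under the calculated value and counts as a hit.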